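Start with what sits around the reacting atoms in `CC[C+]([CH:6]=[CH2:7])[C:3](C(C)(C)C)=[CH2:1]>>CCC1=[C:3](C(C)(C)C)[CH2:1][CH2:7][CH+:6]1`. C3 carries a tert-butyl group and a double bond to the methylene carbon C1. The unlabelled carbon next to C3 holds the formal positive charge and an ethyl group, and its third neighbour is C6. C6 bears one hydrogen and a double bond to the methylene carbon C7. As drawn, from left to right, this step is a 4 pi electrocyclic ring closure of a pentadienyl cation.

So the reactant is an open-chain cation with a backbone of five carbons: C1, C3, the charged carbon, C6, C7. One carbon-carbon double bond stands on each side of the charged centre. The two ends of the chain, C1 and C7, are bare methylene groups with two hydrogens each and no other substituent. The inner positions differ: C3 has the tert-butyl group, C6 has a hydrogen, and the central carbon has the ethyl group.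

Now the bonds. C7-C1 forms, joining the two ends of the chain. C7-C6 drops to a single bond, and C3-C1 drops to a single bond. No bond breaks, and the ethyl and tert-butyl groups stay on their carbons.

The product `CCC1=[C:3](C(C)(C)C)[CH2:1][CH2:7][CH+:6]1` contains a five-membered carbon ring. Its new features are two adjacent ring methylene groups, C1 and C7, and a ring double bond from C3 to the carbon with the ethyl group. The formal positive charge now stands on C6, which still bears its one hydrogen.

The geometries come from B3LYP-D3(BJ)/def2-SVP; the barriers, electronic energies in the gas phase, count from the reactant at its lowest located minimum. Between B3LYP-D3(BJ)/def2-SVP and B3LYP-D3(BJ)/def2-TZVP this step's barrier moves by +0.1 kcal/mol: from 5.3 kcal/mol to 5.4 kcal/mol. The 87 steps of its class computed alike show +0.1 kcal/mol in the median for that change, eight of ten between -0.8 kcal/mol and +0.4 kcal/mol: this step lies inside that span. The class's median move, +0.1 kcal/mol, is small: what counts on a next step of this class computed alike is the allowance: the barrier at B3LYP-D3(BJ)/def2-SVP with the median added came within 0.9 kcal/mol of the barrier at B3LYP-D3(BJ)/def2-TZVP in eight of ten or more of these steps. For this step the sum is 5.4 kcal/mol and the barrier at B3LYP-D3(BJ)/def2-TZVP 5.4 kcal/mol: 0.0 kcal/mol apart, within the allowance; with nothing added the two barriers lie 0.1 kcal/mol apart; this step is one of the 87 steps counted.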